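Here is the step on the board: `CCC(=O)[C:2]1=[CH:7][CH2:6][S:1](=O)(=O)[CH2:9][CH:8]=[CH:3]1>>CCC(=O)/[C:2]([CH:7]=[CH2:6])=[CH:3]/[CH:8]=[CH2:9].O=[S:1]=O`. What sits on the reacting atoms? S1 carries two oxygens and is bonded to the methylene carbons C6 and C9, and the other neighbours of those two carbons are the alkene carbons C7 and C8. The step drawn here, read from left to right, is a cheletropic loss of sulfur dioxide from a 2,7-dihydrothiepine 1,1-dioxide to a hexa-1,3,5-triene whose middle double bond is cis along the chain. Now take the left side. The reactant is a seven-membered ring. You can trace it as S1, C6, C7, C2, C3, C8, C9, with double bonds at C7-C2 and C3-C8. Where is the substituent? A propanoyl group, a ketone carbonyl with an ethyl group on its far side, is bonded to C2, and C3, C7 and C8 each carry one hydrogen. C6 is joined to C2 through C7 alone, while C8 and C3 stand between C9 and C2, so the two methylene carbons differ as drawn. And the right side? You have two molecules: sulfur dioxide, made of S1 and its two oxygens, and an open-chain ketone whose six-carbon chain runs C6, C7, C2, C3, C8, C9. Which bonds are gone? C6-S1 and C9-S1 break. Which are new? No new bond joins atoms that were unbonded on the left. C6-C7, C2-C3 and C8-C9 rise to double bonds; C7-C2 and C3-C8 drop to single bonds. The energies are electronic, in the gas phase; a reaction energy is the difference between the separate, relaxed molecules of the two sides; the geometries come from B3LYP-D3(BJ)/def2-SVP and stay the same at both levels. At B3LYP-D3(BJ)/def2-SVP this step's reaction energy is 15.2 kcal/mol; at B3LYP-D3(BJ)/def2-TZVP it is 18.9 kcal/mol; that is a shift of +3.7 kcal/mol. Over 137 counted steps of this class, the shift has its median at +3.2 kcal/mol; +1.7 kcal/mol to +3.9 kcal/mol holds eight of ten; among those counted, this step lies inside that span. As to a further step of the class, its reaction energy at B3LYP-D3(BJ)/def2-SVP plus 3.2 kcal/mol stands for the one at B3LYP-D3(BJ)/def2-TZVP, allowing 1.5 kcal/mol, that span's farthest reach from its median; it is the shift's spread that the margin measures: how near either level comes to the true value is another matter. For this step the rule yields 15.2 kcal/mol plus 3.2 kcal/mol, that is 18.4 kcal/mol, where B3LYP-D3(BJ)/def2-TZVP gives 18.9 kcal/mol; the two values lie 0.5 kcal/mol apart, inside the margin.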